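In `CN(N)[C:4](C[CH:2](O)[CH2:3][OH:9])=[O:5]>>CN(N)[C:4]1([OH:5])C[CH:2]1O.[O:9]=[CH2:3]` the bonds that have to be made are C2-C4 and O5-H9, and those that have to be broken are C2-C3 and O9-H9. The steps classed with this one are steps that start from one molecule, taken from two public data sets and computed anew; they share one pattern of bonds with it: a carbon-carbon bond forms, a hydrogen-oxygen bond forms, a carbon-carbon bond breaks, a hydrogen-oxygen bond breaks, a carbon-oxygen single bond becomes a double bond and a carbon-oxygen double bond becomes a single bond. Membership goes by the changing bonds and by which of them share an atom, not by what else the molecule bears; the largest member has 10 non-hydrogen atoms.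

The reactant `CN(N)[C:4](=[O:5])C[CH:2](O)[CH2:3][OH:9]` is one open-chain molecule with a backbone of four carbons. C4, at one end of that backbone, is a carbonyl carbon: it carries O5 as its doubly bonded oxygen, a nitrogen bearing a methyl group and an amino group, and a methylene group that links it to C2. C2 carries a hydroxyl group, one hydrogen and C3. C2 and C4 are separated in the reactant by that methylene group alone. C3, at the other end of the backbone, is a methylene carbon bearing O9, and O9 carries H9 as a terminal hydroxyl group. The hydrogen H9 passes from O9 to O5 in the same step. C3-O9 rises to a double bond and C4-O5 drops to a single bond. At the saddle point the reacting atoms H9, O5, C4, C2, C3 and O9 form a ring of six atoms. Two molecules result. In `CN(N)[C:4]1([OH:5])C[CH:2]1O` the new feature is a three-membered carbon ring made of C2, C4 and the linking methylene carbon, and C4 now bears a hydroxyl group, O5 with the former H9, as well as the nitrogen. The other product, `[CH2:3]=[O:9]`, is formaldehyde, with C3 as its carbon and O9 as its oxygen.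

On geometries from B3LYP-D3(BJ)/def2-SVP throughout: electronic energies in the gas phase, with barriers from the minimum at the reactant end of the path. From M06-2X/def2-TZVP to ωB97M-V/def2-TZVP this step's barrier goes from 79.1 kcal/mol to 80.5 kcal/mol: by +1.4 kcal/mol. That move has a median of +0.4 kcal/mol in its class (178 steps computed alike) and runs from -0.5 kcal/mol to +2.2 kcal/mol in eight of ten: this step lies inside that span. A small median move, +0.4 kcal/mol: the allowance is what to mind; for a next step computed alike expect the barrier at ωB97M-V/def2-TZVP within 1.8 kcal/mol of its barrier at M06-2X/def2-TZVP plus the class's median: the sum lay that near in eight of ten or more of the steps counted. Taken as it is, this step's barrier at M06-2X/def2-TZVP misses the one at ωB97M-V/def2-TZVP by 1.4 kcal/mol; with the median added the sum reads 79.5 kcal/mol and misses by 1.0 kcal/mol: within the allowance. The 178 steps counted include this step.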